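The bonds to be made and broken carry their labels in `C=[CH:2][CH:7]=O.N/[CH:8]=[CH:3]\N>>C=[CH:2][CH:8](N)[CH:3](N)[CH:7]=O`: C3-C7 forms, C8-C2 forms, C7-C2 breaks, and C3-C8 drops to a single bond. The steps of its class are taken from two public data sets and computed anew: those in which the same pattern of bonds between the same elements forms, breaks and changes in order. The molecule on the left is acrolein, `C=[CH:2][CH:7]=O`, a chain of three carbons: a terminal methylene carbon, then C2, then C7. C2 carries one hydrogen and is double-bonded to the methylene carbon. C7 is the aldehyde carbon, with one hydrogen and a doubly bonded oxygen. Between these two carbons lies an ordinary carbon-carbon single bond, and that is the bond to be cut. The other molecule, `N/[CH:8]=[CH:3]\N`, is a two-carbon alkene with C3 doubly bonded to C8. Each of these two carbons carries one hydrogen and one amino group, and as drawn the two amino groups stand cis across the double bond. No atom leaves either molecule, and no hydrogen changes place. The carbon-oxygen double bond at C7 and the terminal carbon-carbon double bond at C2 appear unchanged on the right of the arrow. Both amino groups stay on the carbons that carried them. At the saddle point the reacting atoms C2, C7, C3 and C8 form a ring of four atoms. What is new in the product, `C=[CH:2][CH:8](N)[CH:3](N)[CH:7]=O`, is the pair of carbon-carbon bonds C3-C7 and C8-C2: the aldehyde carbon C7 now bears C3, the vinyl carbon C2 now bears C8, and C3 and C8, joined by a single bond, each bear one amino group and one hydrogen in an open chain of five carbons. Gas phase, electronic energies, barriers from the separated molecules; the geometries come from B3LYP-D3(BJ)/def2-SVP. From B3LYP/def2-SVP to B3LYP-D3(BJ)/def2-SVP this step's barrier goes from 52.7 kcal/mol to 46.1 kcal/mol: by -6.6 kcal/mol. Eight of ten of the 189 steps of its class computed alike show a move between -8.6 kcal/mol and -5.6 kcal/mol, with a median of -7.1 kcal/mol: this step lies inside that span. What to allow for on a next step of this class computed alike: 1.5 kcal/mol around the barrier at B3LYP/def2-SVP with the class's median added, as in eight of ten or more of these steps. On this step itself 52.7 kcal/mol with the median added gives 45.6 kcal/mol, 0.5 kcal/mol from the 46.1 kcal/mol at B3LYP-D3(BJ)/def2-SVP: within that allowance; taken as it is, the barrier at B3LYP/def2-SVP misses that at B3LYP-D3(BJ)/def2-SVP by 6.6 kcal/mol; this step is one of the 189 steps counted.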